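On seeing `C=[C:7]([CH:6]=[O:4])CC(O)C(=C)C`, the forecaster thought of a carbon monoxide extrusion in which nothing attacks from outside. The drawn structures say what must happen. The formyl carbon C6 carries H6 and O4 and is joined to the vinylic carbon C7. The products are `[C-:6]#[O+:4]` and `C=[CH:7]CC(O)C(=C)C`. C7-H6 forms, C6-H6 breaks and C7-C6 breaks, and the reacting atoms C6, H6 and C7 make up a ring of three atoms at the transition state.

The forecaster reasoned that such a hydrogen shift with carbon-carbon cleavage should be intrinsically costly, since the hydrogen would have to bridge two carbons in a tight triangle. It reasoned further that the carbon-carbon bond should be largely broken before the hydrogen could complete its transfer. The conjugation of the formyl group with the double bond at C7 was expected to stabilise the reactant, and that stabilisation would have to be paid for on the way up. In the forecaster's view, the developing character at C7 and the ease with which carbon monoxide departs should give some of this cost back. The hydroxyl group, the methyl group and the second alkene were expected to perturb the barrier only slightly, since the forecaster judged them remote from the triangle. For the geometry, the forecaster pictured the migrating hydrogen still fairly close to its origin, with the bond to C6 somewhat extended and the contact to C7 expected at an intermediate distance. As to the position of the saddle point, the forecaster argued that the overall reaction should be close to thermoneutral and that the changing bonds would be partly made and partly unmade; it concluded that the transition state would be central.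

The geometry is the natural place to begin with the computed results. In the reactant minimum the optimised structure has a C6-H6 distance of 1.12 Å at the reactant end of the path and a C7-C6 distance of 1.50 Å. At the saddle point the hydrogen is found with a C6-H6 distance of 1.14 Å at the transition state. For this bond, the forecast of 1.25 Å for C6-H6 is 0.11 Å longer than the calculated value and counts as a hit. The contact on the other side of the triangle appears as a C7-H6 distance of 1.78 Å, to be set beside a C7-H6 distance of 1.09 Å at the product end of the path. The blind forecast of 1.55 Å for C7-H6 at the transition state is 0.23 Å shorter than the calculated value. The third side of the triangle is a C7-C6 distance of 2.20 Å.

Distances alone leave open how much bonding remains, and for that question the charges are IAO charges and the bond orders are of Wiberg's kind, in the IAO basis, at B3LYP-D3(BJ)/def2-SVP. The analysis assigns C6-H6 with a bond order of 0.73 at the transition state, C7-C6 with a bond order of 0.56 and C7-H6 with a bond order of 0.09. The carbonyl unit shows C6-O4 with a bond order of 2.15. The charges can be followed atom by atom. H6 carries a charge of 0.10 e on H6 at the reactant end of the path and a charge of 0.27 e on H6 at the transition state. For C7 the corresponding values are a charge of -0.04 e on C7 at the reactant end of the path and a charge of -0.19 e on C7 at the transition state.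

Expressed as progress, C7-C6 stands at 44% of its change in bond order, while C6-H6 stands at 19% of its change in bond order and C7-H6 stands at 9% of its change in bond order. Across the set, on average the three forming and breaking bonds stand at 24% of their change in bond order. With regard to where the saddle point lies along the path, the blind forecast that the transition state would be central does not hold: the saddle point is early.

There remains the energy. As a convention, what follows is electronic energy at ωB97M-V/def2-TZVP on geometries from B3LYP-D3(BJ)/def2-SVP in the gas phase wherever nothing else is named, with each barrier counted from the minimum at the reactant end of the path. The two ends of the path are separated by a 1.0 kcal/mol reaction energy in electronic energy between the minima at the two ends of the path at ωB97M-V/def2-TZVP//B3LYP-D3(BJ)/def2-SVP in the gas phase. The calculation finds an 84.7 kcal/mol barrier in electronic energy above the minimum at the reactant end of the path at ωB97M-V/def2-TZVP//B3LYP-D3(BJ)/def2-SVP in the gas phase. On the height of the climb, the blind forecast of 72.0 kcal/mol for the barrier in electronic energy above the minimum at the reactant end of the path at ωB97M-V/def2-TZVP//B3LYP-D3(BJ)/def2-SVP in the gas phase lies 12.7 kcal/mol under the calculated value.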